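In `C[S@@:4](=O)[O:6][CH2:7][C:2](OC(F)(F)F)=[CH2:8]`, sulfur S4 carries a methyl group, a doubly bonded oxygen and the singly bonded oxygen O6, and S4 is a stereocentre as drawn. O6 is joined to the methylene carbon C7, and C7 to C2. C2 bears a trifluoromethoxy group and a double bond to the terminal methylene carbon C8. The product is `C[S@:4](=O)([CH2:8][C:2](OC(F)(F)F)=[CH2:7])=[O:6]`. As drawn, from left to right, this step is a [2,3] rearrangement of an allyl sulfinate to an allyl sulfone. The new bond C8-S4 forms between the sulfur and the terminal carbon of the alkene, and C7-O6 breaks. C8-C2 drops to a single bond, while C2-C7 and O6-S4 each rise to a double bond. At the saddle point the reacting atoms S4, O6, C7, C2 and C8 form a ring of five atoms. In the product, S4 bears the methyl group, two doubly bonded oxygens and C8. C8 is a methylene carbon between S4 and C2, and C7 is the terminal methylene carbon of the alkene. A solvent model enters by single points alone, on the geometries optimised in the gas phase; every barrier here is an electronic energy at B3LYP-D3(BJ)/def2-SVP; every barrier is taken from the reactant at its lowest located minimum. This step's barrier stands at 36.9 kcal/mol in the gas phase and at 33.4 kcal/mol in a conductor-like polarizable continuum model of acetonitrile: a change of -3.5 kcal/mol. Looking at all 96 counted steps of this class, the barrier shifts by a median of -3.2 kcal/mol, in eight of ten steps by -4.4 kcal/mol to -2.5 kcal/mol; this step, itself counted, lies within that span. If a further step of this class is in question, take 3.2 kcal/mol off its barrier in the gas phase to estimate the one in the conductor-like model of acetonitrile; the margin that goes with the estimate is 1.2 kcal/mol, the farthest that the span runs from its median; the margin takes up the spread of the shift: how near a continuum model comes to a real solvent is another matter. Taking this step as the case, 36.9 kcal/mol less 3.2 kcal/mol is 33.7 kcal/mol; the barrier computed in the conductor-like model of acetonitrile is 33.4 kcal/mol, so that 0.3 kcal/mol lies between the two, inside the margin; with nothing taken off the gap would be 3.5 kcal/mol.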